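Start with what sits on the reacting atoms as drawn. In the small partner, `C[C:9]#[N+:6][S-:4]`, a methyl group sits on C9, and C9 is triple-bonded to N6, which carries the formal plus charge; S4 at the end of the chain carries the formal minus charge and is attached to N6 alone. In the alkene, `COC(=O)O[CH:1]=[C:8](C)C`, the double bond runs between C1 and C8. C1 carries one hydrogen and the oxygen of a methyl carbonate group; C8 carries two methyl groups. The reaction as drawn is `C[C:9]#[N+:6][S-:4].COC(=O)O[CH:1]=[C:8](C)C>>COC(=O)O[C@@H:1]1[C:9](C)=[N:6][S:4][C:8]1(C)C`. The step drawn here, read from left to right, is a 1,3-dipolar cycloaddition of a nitrile sulfide to an alkene.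

Two bonds form in this step. C9-C1 joins the carbon of the nitrile sulfide to the carbonate-bearing end of the alkene, and S4-C8 joins the sulfur to the end with the two methyl groups. The C9-N6 bond drops from a triple to a double bond, and C1-C8 drops to a single bond. The link between N6 and S4 is single on both sides of the arrow, and the methyl carbonate group stays whole, attached to C1 through the same oxygen. The product, `COC(=O)O[C@@H:1]1[C:9](C)=[N:6][S:4][C:8]1(C)C`, is a neutral five-membered ring of C1, C9, N6, S4 and C8. C1 is now a drawn stereocentre bearing hydrogen and the carbonate oxygen, C9 keeps its methyl group, and C8 bears its two methyl groups beside the new bond to sulfur.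

Both barriers are electronic energies in the gas phase, counted from the separated molecules, on geometries from B3LYP-D3(BJ)/def2-SVP. This step's barrier reads 8.1 kcal/mol at B3LYP-D3(BJ)/def2-SVP and 11.4 kcal/mol at B3LYP-D3(BJ)/def2-TZVP, a move by +3.3 kcal/mol. The class's own record, 462 steps computed alike: a median move of +3.0 kcal/mol, eight of ten from +2.2 kcal/mol to +4.2 kcal/mol: this step lies inside that span. For a next step of this class computed alike: add the class's median to the barrier at B3LYP-D3(BJ)/def2-SVP and allow for 1.2 kcal/mol: in eight of ten or more of these steps the sum lay that near the barrier at B3LYP-D3(BJ)/def2-TZVP. For this step the sum is 11.1 kcal/mol and the barrier at B3LYP-D3(BJ)/def2-TZVP 11.4 kcal/mol: 0.3 kcal/mol apart, within the allowance; with nothing added the two barriers lie 3.3 kcal/mol apart; this step is itself among the 462 steps counted.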